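Student: How high is the barrier when `[C-]#[N+]c1ccc(Cl)cc1` rearranges to `N#Cc1ccc(Cl)cc1`, and what does the saddle point look like?

Tutor: Let us begin with what a forecaster thought on seeing only the two drawings. The forecaster pictured the step as a shift of the aryl carbon from one end of the two-atom unit to the other. The drawn structures say as much: in `Clc1cc[c:8]([N+:7]#[C-:5])cc1` the ring carbon C8 is bonded to N7, and C5 is the terminal atom with the formal negative charge, while in `Clc1cc[c:8]([C:5]#[N:7])cc1` the same ring carbon is bonded to C5 and N7 is terminal. The bond C8-N7 breaks. The bond C8-C5 forms. The triple bond between C5 and N7 is drawn on both sides, the chlorine sits at the opposite corner of the six-membered ring, and nothing else in the molecule changes.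

From there the forecaster reasoned that the migrating carbon would have to bridge both atoms of the unit at the top of the path. It reasoned that the aryl carbon should partly detach from nitrogen before it could attach to carbon, and that this should keep the climb costly even though the nitrile was expected to be the more stable isomer. The distant chlorine was expected to change the climb only slightly. That was the route to the guessed barrier.

For the geometry, the forecaster pictured two stretched partial bonds in the bridge. The forming contact to the terminal carbon was expected to be somewhat longer than the breaking contact to nitrogen. With both bonds guessed to be partly made and partly unmade, the forecaster concluded that the transition state would be central.

Now to the computed path, beginning with geometry. At the start, the optimised isocyanide has a C8-N7 distance of 1.38 Å at the reactant end of the path. In the optimised saddle point the same pair of atoms shows a C8-N7 distance of 1.78 Å at the transition state. On that stretched bond, the forecast of 1.78 Å for C8-N7 was exactly right, which counts as a hit. The other side of the bridge is the new contact, and for it the saddle point has a C8-C5 distance of 1.63 Å, to be set beside a C8-C5 distance of 1.43 Å at the product end of the path. The blind forecast of 1.88 Å for C8-C5 at the transition state was 0.25 Å too long.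

Lengths alone do not tell how far each bond has travelled, and bond orders are the next thing to ask for. A word on definitions is needed here: the charges are IAO charges and the bond orders are of Wiberg's kind, in the IAO basis, at B3LYP-D3(BJ)/def2-SVP. The bridge carries a bond order of 0.69 for C8-C5 at the transition state and a bond order of 0.45 for C8-N7. Put as progress, C8-C5 has made 63% of its change in bond order, and C8-N7 has made 59% of its change in bond order. As for the course of the whole path, along the path the bonds change in one stage. The overall measure is this: on average the two forming and breaking bonds stand at 61% of their change in bond order at the transition state. Regarding where on the path the saddle point lies, the blind forecast that the transition state would be central does not hold: the saddle point is late.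

You may also ask whether charge piles up on the bridging atoms. The nitrogen goes from N7 with a charge of -0.10 e at the reactant end of the path to N7 with a charge of -0.17 e at the transition state. The migrating carbon goes from C8 with a charge of 0.08 e at the reactant end of the path to C8 with a charge of 0.09 e at the transition state.

That leaves your question about the energy. The convention comes before any value: what follows is electronic energy with zero-point energy at ωB97M-V/def2-TZVP on geometries from B3LYP-D3(BJ)/def2-SVP in the gas phase wherever nothing else is named, with each barrier counted from the reactant at its lowest located minimum. For the balance between the two isomers the calculation finds a reaction energy of -19.4 kcal/mol in electronic energy with zero-point energy between the separate, relaxed molecules of the two sides at ωB97M-V/def2-TZVP//B3LYP-D3(BJ)/def2-SVP in the gas phase. A continuum solvent was tried as well: going from the gas phase to the SMD (solvation model based on density) continuum model of acetonitrile at B3LYP-D3(BJ)/def2-SVP, in electronic energy, moves the barrier, counted from the reactant at its lowest located minimum, by 0.3 kcal/mol, which counts as about the same. The climb itself comes out as a barrier of 35.5 kcal/mol in electronic energy with zero-point energy above the reactant at its lowest located minimum at ωB97M-V/def2-TZVP//B3LYP-D3(BJ)/def2-SVP in the gas phase. Against that value, the blind forecast of 37.0 kcal/mol for the barrier in electronic energy with zero-point energy above the reactant at its lowest located minimum at ωB97M-V/def2-TZVP//B3LYP-D3(BJ)/def2-SVP in the gas phase was 1.5 kcal/mol too high, which counts as a hit.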